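Start at the reactant end, with every bond still as drawn, and ask only what the structure itself tells. The reactant is `N#CO[C@@H:8]([CH:9]=[CH2:3])[O:2][c:11]1[cH:7][cH:5][cH:4]c[cH:12]1`. O2 links the benzene ring, through C11, to C8. C8 carries the cyanate group and the vinyl group made of C9 and C3. Next to C11 in the ring stands C7, which bears a hydrogen. The product is `N#CO/[CH:8]=[CH:9]\[CH2:3][C@H:7]1[C:11](=[O:2])[CH:12]=C[CH:4]=[CH:5]1`.

What has to happen between these two drawings? C7-C3 forms. O2-C8 breaks. C11-O2 rises to a double bond, and so a ketone stands where the ether oxygen was. C8-C9 rises to a double bond, while C9-C3 drops to a single bond. The atoms O2, C8, C9, C3, C7 and C11 make up the ring of six at the transition state, and its shape in the calculation is a boat. A further change lies outside that ring, in the carbon ring of the former phenyl group, where C7 ends up with four single bonds.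

The drawings leave three things open. Do the breaking bond and the forming bond change in one go, or does one of them move ahead of the other? Where on the path does the transition state lie? How high is it?

None of this can be said until the terms are fixed. On energies, barriers are counted from the minimum at the reactant end of the path; unless something else is named they are given in electronic energy, in the gas phase, at B3LYP-D3(BJ)/def2-SVP. On the bonds, the bond orders are of Wiberg's kind, in the IAO basis and the charges are IAO charges.

Now walk along the path. The place to look is the pair of bonds that close and open the ring of six, on the way up to the top. There, at 26% of the stretch of the path in which the bonds change the electronic energy at B3LYP-D3(BJ)/def2-SVP in the gas phase is 29.9 kcal/mol above the minimum at the reactant end of the path, with C7-C3 at 2.52 Å (bond order 0.10), O2-C8 at 1.82 Å (0.61).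

That is one point only, and a sceptic wants the sequence stated for the whole path. As for the sequence, along the path O2-C8 changes before C7-C3. The positions can be named too: O2-C8 reaches half of its change at 33% of the stretch of the path in which the bonds change, whereas C7-C3 reaches half of its change at 63% of that stretch.

Next, where is the top? In the calculation the transition state comes at 52% of that stretch. By the measure of the bonds themselves, judged by how far the bond changes have come, the transition state is central.

How high is it, then? The path's own top corresponds to a barrier of 37.3 kcal/mol in electronic energy above the minimum at the reactant end of the path at B3LYP-D3(BJ)/def2-SVP in the gas phase. A second energy on the same geometry is worth having beside it, and it comes out as a barrier of 46.4 kcal/mol in electronic energy above the minimum at the reactant end of the path at ωB97M-V/def2-TZVP//B3LYP-D3(BJ)/def2-SVP in the gas phase.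

One thing is still to be checked: how things stand between C7 and C3, and between O2 and C8, close to the product end of the stretch. Over there, at 96% of the stretch of the path in which the bonds change the electronic energy at B3LYP-D3(BJ)/def2-SVP in the gas phase is 22.2 kcal/mol above the minimum at the reactant end of the path, with C7-C3 at 1.68 Å (bond order 0.86), O2-C8 at 2.51 Å (0.02).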